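The hydrogen member: `C[C:6](=[O:8])/[CH:9]=[CH:4]\[O:1][CH:7]=O>>C/[C:6]([O:8][CH:7]=O)=[CH:9]/[CH:4]=[O:1]`. The 4-fluorophenyl member: `C[C:6](=[O:8])/[CH:9]=[CH:4]\[O:1][C:7](=O)c1ccc(F)cc1>>C/[C:6]([O:8][C:7](=O)c1ccc(F)cc1)=[CH:9]/[CH:4]=[O:1]`. The two reactions drawn here belong to one class: read from left to right, each is a 1,5-shift of an acyl group between the two oxygens of an enol ester of a 1,3-dicarbonyl compound.

A single group separates the two structures: the substituent on C7, a hydrogen atom in the hydrogen member and a 4-fluorophenyl ring in the 4-fluorophenyl member. C7 is the carbonyl carbon of the ester, so the changed group sits directly on an atom that both gains and loses a bond; the fluorine stands on the ring para to the carbon joined to C7. Each reactant is an enol ester that also carries a methyl ketone: the hydrogen member is a formate, the 4-fluorophenyl member a benzoate. In both, a methyl group and O8 stand on C6, C6 is joined to C9, C9 is double-bonded to C4, and C4 carries the ester oxygen O1, with C6 and O1 on the same side of that double bond. In both reactions the bond O8-C7 forms and the bond O1-C7 breaks. Along the chain between the two oxygens, C6-C9 rises to a double bond, C4-O1 rises to a double bond, O8-C6 drops to a single bond and C9-C4 drops to a single bond. Each product is an enol ester of the same skeleton with its acyl group on O8 and an aldehyde at C4; C6 bears the methyl group and O8, with O8 and C4 on the same side of the C6-C9 double bond.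

The two barriers have the same kind of zero: the reactant at its lowest located minimum; the numbers compared are electronic energies at B3LYP-D3(BJ)/def2-SVP; the geometries come from the gas phase for both media; gaps of 1.0 kcal/mol or less are left uncalled. The barriers in the gas phase are 14.5 kcal/mol for the hydrogen member and 19.7 kcal/mol for the 4-fluorophenyl member; the hydrogen member's is the lower by 5.2 kcal/mol. In a conductor-like polarizable continuum model of acetonitrile the calculation gives 14.8 kcal/mol for the hydrogen member and 19.3 kcal/mol for the 4-fluorophenyl member, a gap of 4.5 kcal/mol with the hydrogen member as the lower. The hydrogen member's barrier moves by +0.3 kcal/mol from the gas phase to the conductor-like model of acetonitrile, the 4-fluorophenyl member's by -0.4 kcal/mol; with its sign, as the 4-fluorophenyl member's barrier less the hydrogen member's, the gap reads +5.2 kcal/mol and then +4.5 kcal/mol: a move of 0.7 kcal/mol. Across 311 counted pairs of 235 reactions in this class, the same change of medium moves a barrier by 0.5 kcal/mol in the median and a pair's gap by 0.3 kcal/mol, sizes without sign; eight of ten gaps move by 0.8 kcal/mol or less; where the gap is called in the gas phase, in 175 pairs, the order holds in the conductor-like model of acetonitrile in 149, turns in none and is too close to call in 26; this pair is among those counted. When a further pair of the class is taken up, take the gap in the gas phase as the estimate of the gap in the conductor-like model of acetonitrile, usually to within 0.8 kcal/mol; a single barrier moves further, though by less than twice as much: 0.5 kcal/mol in the median against 0.3 kcal/mol; these numbers leave aside how near the continuum model comes to the truth. Worked on this pair: a move of 0.7 kcal/mol, within the allowance of 0.8 kcal/mol; the order of the two holds, with the hydrogen member the lower in the gas phase as in the conductor-like model of acetonitrile.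

How often such an estimate holds was counted on some computed cases of the class; for further cases it may hold less often.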